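Read the reactant `C=[CH:3][CH2:9][CH2:1][NH:4]N` as it is drawn. A terminal vinyl group sits at one side, and its inner carbon is C3. C3 is bonded to the methylene C9, C9 to the methylene C1, and C1 to the nitrogen N4, which bears one hydrogen and a terminal amino group. On the product side stand two molecules, `[CH2:9]=[CH2:1]` and `C=[CH:3][NH:4]N`. Setting the two drawings side by side shows what has to change. N4-C3 forms. C9-C3 breaks. C1-N4 breaks. C1-C9 rises to a double bond, so the two methylene carbons leave as a two-carbon alkene while the hydrazine nitrogen is now attached to the vinyl group. The four reacting atoms, N4, C1, C9 and C3, make up a ring of four atoms at the saddle point.

What would a chemist say about this from the drawings alone? The forecaster reasoned that moving a heavy atom between two carbons through so small a ring gives poor overlap. It reasoned that the nitrogen lone pair could help only a little. It also judged that the bonds traded away would be poorly repaid, so a high barrier was expected. For the geometry, the forecaster pictured the nitrogen swinging over the C9 position, so both carbon-nitrogen distances should be long. It thought that the old bond from C1 to nitrogen would be the more broken of the two, since it would gain nothing from conjugation. The forecaster held that the new bond to C3 would still be only partly made.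

Now the saddle point itself. The calculation gives 1.52 Å for N4-C3 and 2.18 Å for C9-C3 and 1.58 Å for C1-N4 at the transition state. On the new carbon-nitrogen bond, the forecast of 2.05 Å for N4-C3 came out 0.53 Å too long. On the old one, the forecast of 2.15 Å for C1-N4 came out 0.57 Å too long. The nitrogen at the saddle point is thus held by both carbons, and the long gap in the ring is the carbon-carbon one.

Distances say only so much, and the next question is how far each bond has come. A word on the measure: the bond orders are of Wiberg's kind, in the IAO basis and the charges are IAO charges, at B3LYP-D3(BJ)/def2-SVP on the data set's geometries. The calculation finds N4-C3 with a bond order of 0.87 at the transition state and C1-N4 with a bond order of 0.80. The carbon-carbon bond that is given up shows as C9-C3 with a bond order of 0.41, and the one that stays shows as C1-C9 with a bond order of 1.12. In shares of the change: N4-C3 has made 75% of its change in bond order, and C1-N4 has made 21% of its change in bond order. For the third bond, C9-C3 has made 60% of its change in bond order. On which carbon-nitrogen bond is further along: the blind forecast that C1-N4 would be further along than N4-C3 at the transition state does not hold: at the transition state, N4-C3 is further along than C1-N4. Between the two breaking bonds, C9-C3 is further along than C1-N4 at the transition state. Where does the electron density sit while C9 is cut from C3? The calculation puts a charge of -0.52 e on C9 at the transition state, next to a charge of -0.01 e on N4. As for where the saddle point stands between the two sides, the three forming and breaking bonds have made 52% of their change in bond order on average, and this is a central transition state.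

That leaves the energies. For these, the level is B3LYP-D3/TZVP in the gas phase and the energies are given in electronic energy, unless something else is named; a barrier is counted from the reactant as the data set optimised it on its own. The energies are the RGD1 data set's own, at B3LYP-D3/TZVP; the set assigned the saddle point to this reaction with a trained classifier and reports no path followed from it at a DFT level; bond orders and charges are ours, at B3LYP-D3(BJ)/def2-SVP on the data set's geometries. The calculation gives a barrier of 77.4 kcal/mol in electronic energy at B3LYP-D3/TZVP in the gas phase (above the reactant as the data set optimised it on its own). On the height of the climb, the blind forecast of 64.0 kcal/mol for the barrier in electronic energy at B3LYP-D3/TZVP in the gas phase (above the reactant as the data set optimised it on its own) came out 13.4 kcal/mol too low. How do the two sides compare? The calculation gives a reaction energy of 19.2 kcal/mol in electronic energy at B3LYP-D3/TZVP in the gas phase (between the molecules of the two sides, each as the data set optimised it on its own). For the way back, adding the alkene to the vinyl hydrazine, it gives a 58.2 kcal/mol reverse barrier in electronic energy at B3LYP-D3/TZVP in the gas phase (above the separate products, each as the data set optimised it on its own).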